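`CS(=O)(=O)[N:3]=[N+:7]=[N-:9].C[C:2]#[C:6]c1ccoc1`

I need two new bonds, N3-C6 and N9-C2, and the reaction as drawn is `CS(=O)(=O)[N:3]=[N+:7]=[N-:9].C[C:2]#[C:6]c1ccoc1>>CS(=O)(=O)[n:3]1[n:7][n:9][c:2](C)[c:6]1-c1ccoc1`. As drawn, from left to right, this step is a 1,3-dipolar cycloaddition of an azide to an alkyne.

I read the azide first. It is a chain of three nitrogens, N3, N7 and N9, and N3 carries the methanesulfonyl group. N7 is the middle atom, with the formal positive charge. N9 is the free end, with the formal negative charge. Now the alkyne. C2 and C6 share the triple bond. C2 carries the methyl group, and C6 carries the furan ring at its third position.

I match these atoms against the drawn product. N3 is bonded to C6, N9 is bonded to C2, and N7 stays between N3 and N9. The drawn product holds a five-membered ring of three nitrogens and two carbons, and the furan ring hangs from it as a separate ring. The drawing marks no bond as broken. The sulfonyl group stays on N3, and the methyl group stays on C2. That settles what the drawing can give me.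

Now I follow the path from the reactant end, and I fix my terms for it. Here the level is B3LYP-D3(BJ)/def2-SVP in the gas phase, energies are told in electronic energy and a barrier is measured from the complex of the two partners, save where something else is named. The charges are IAO charges and the bond orders are of Wiberg's kind, in the IAO basis.

I keep my eyes on N3-C6 and N9-C2. 24% of the way along the stretch of the path in which the bonds change, the electronic energy at B3LYP-D3(BJ)/def2-SVP in the gas phase lies 23.0 kcal/mol above the complex of the two partners; N3-C6 measures 2.38 Å (bond order 0.17), N9-C2 measures 2.10 Å (0.30).

Where does the transition state lie? The transition state is reached at 29% of the stretch of the path in which the bonds change.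

How high is the transition state? The climb comes out as a barrier of 23.2 kcal/mol in electronic energy above the complex of the two partners at B3LYP-D3(BJ)/def2-SVP in the gas phase. Beside it stands a barrier of 27.8 kcal/mol in electronic energy above the complex of the two partners at ωB97M-V/def2-TZVP//B3LYP-D3(BJ)/def2-SVP in the gas phase.

How far have the bond changes come at the transition state? Judged by how far the bond changes have come at the transition state, 23% on average (under 40% early, over 60% late), the transition state is early; the per cent of the stretch says where it lies on the way, which is another measure.

Do the two new bonds change together or one after the other? Along the path N9-C2 changes before N3-C6. I put a figure on N9-C2 and on N3-C6. N9-C2 has made half of its change by 45% of the stretch of the path in which the bonds change. N3-C6 has made half of its change by 65% of that stretch. The path has a single stage.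

I look at N3-C6 and N9-C2 once more. 97% of the way along the stretch of the path in which the bonds change, the electronic energy at B3LYP-D3(BJ)/def2-SVP in the gas phase lies 25.2 kcal/mol below the complex of the two partners; N3-C6 measures 1.53 Å (bond order 1.06), N9-C2 measures 1.38 Å (1.25).

At 97% of that stretch the path is not yet at its end: the energy there lies 28.0 kcal/mol above the minimum at the product end of the path. The calculation gives a -53.2 kcal/mol reaction energy in electronic energy between the minima at the two ends of the path at B3LYP-D3(BJ)/def2-SVP in the gas phase.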